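Left side, the alkyne `CC(C)(C1CCC1)[C:8]#[CH:3]`: C3 is the end carbon and carries one hydrogen, while C8 is bonded to a carbon bearing two methyl groups and a cyclobutyl ring. Its partner is `C[S:6][OH:5]`, with a methyl group on S6 and H5 on O5. Right side, `CC(C)(C1CCC1)/[CH:8]=[CH:3]/[S@:6](C)=[O:5]`.

The step drawn here, read from left to right, is a syn addition of a sulfenic acid to an alkyne over five centres, giving the vinyl sulfoxide.

Two bonds are new on the product side, C3-S6 and C8-H5, and one is gone, O5-H5. H5 leaves O5 and passes to C8. C8-C3 is drawn triple in the alkyne and double in the product. In the product, C3 carries S6, its own hydrogen and the double bond to C8. C8 carries the former H5 and the carbon with the two methyl groups and the cyclobutyl ring. Across that double bond, S6 and the carbon with the two methyl groups are drawn trans. S6 is bonded to C3, to its methyl carbon and to O5, and the sulfur-oxygen link, drawn single in the acid, is drawn double in the sulfoxide. S6 is also drawn as a stereocentre, with one configuration specified.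

Both levels are run on one set of geometries, from B3LYP-D3(BJ)/def2-SVP; the energies are electronic, in the gas phase; reaction energies are differences between the separate, relaxed molecules of the two sides.

This step's reaction energy is -26.8 kcal/mol at M06-2X/def2-TZVP and -29.9 kcal/mol at ωB97M-V/def2-TZVP: the reaction energy shifts by -3.1 kcal/mol.

For this class (289 counted steps), the median shift is -2.9 kcal/mol and eight of ten fall between -3.4 kcal/mol and -2.6 kcal/mol; this step is among those counted and lies inside that span.

For a further step in this class, the reaction energy at ωB97M-V/def2-TZVP is estimated as the one at M06-2X/def2-TZVP less 2.9 kcal/mol; the margin is 0.5 kcal/mol (how far the span above reaches from its median); such a margin covers the move from one level to the other and says nothing of the error left at the second.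

This step by the rule: -26.8 kcal/mol less 2.9 kcal/mol comes to -29.7 kcal/mol; at ωB97M-V/def2-TZVP the calculation gives -29.9 kcal/mol; the difference, 0.2 kcal/mol, is inside the margin.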